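Reading the groups at the reacting atoms off the drawn step: `[H]/[N:8]=[N:2]/[NH:3][C:7](=C)C>>[H]/[N:8]=[N+:2](\[C:7](=C)C)[NH-:3]`. The steps classed with this one are steps that start from one molecule, taken from two public data sets and computed anew; they share one pattern of bonds with it: a carbon-nitrogen bond forms and a carbon-nitrogen bond breaks. The class takes in which changing bonds share an atom and leaves out all else in a structure; in size the members go up to 9 non-hydrogen atoms.

The reactant is an open chain of three nitrogens with no ring anywhere in the molecule and no formal charge on any atom. N8 is the terminal nitrogen of the chain: it carries a hydrogen and has a double bond to N2. N2 is the middle nitrogen, with a single bond to N3 and no hydrogen or carbon group on it. N3 carries one hydrogen and the carbon C7. C7 is an alkene carbon: beside N3, it bears a methyl group and a double bond to a methylene end. The reacting carbon therefore sits on the outer nitrogen of the chain, and its new partner N2 is the direct neighbour of N3. N3-C7 breaks and C7-N2 forms in the same step, and the two changing bonds share C7. New in the product is the bond from the alkene carbon to the middle nitrogen: N2 now bears three neighbours, N8, N3 and C7, and a formal positive charge, while N3 bears its hydrogen and N2 and a formal negative charge.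

The two barriers told here count from the minimum at the reactant end of the path; in this class one molecule passes through the saddle point; all at B3LYP-D3(BJ)/def2-SVP in the gas phase, the geometries and harmonic frequencies too. At absolute zero the vibrations still hold energy, the zero-point energy; its change up to the saddle point corrects the electronic barrier. This step's barrier: 72.5 kcal/mol in electronic energy, 70.0 kcal/mol with zero-point energy; the correction is -2.5 kcal/mol. Among 49 steps of this class the correction runs from -3.1 kcal/mol to -1.4 kcal/mol in four cases of five, with -2.2 kcal/mol as its median; the step told here lies inside that range. With only the electronic barrier of a further step in hand: take off 2.2 kcal/mol, keep 0.9 kcal/mol as margin; at least four of five counted steps lay inside. Checked on this step itself: 70.3 kcal/mol from the rule, 70.0 kcal/mol from the calculation, a distance of 0.3 kcal/mol, inside the margin.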